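The forecaster thought at once of a carbon attacking a carbonyl on seeing `N#CC[C:3](CC#N)=[N+:7]([O-])[O-].[CH2:4]=[O:2]>>N#CC[C:3](CC#N)([N+:7](=O)[O-])[CH2:4][O-:2]`. The step drawn here, read from left to right, is an addition of a nitronate to an aldehyde, the carbon-carbon step of the Henry reaction. Partner A is `N#CC[C:3](CC#N)=[N+:7]([O-])[O-]`, which bears C3 and N7, and partner B is `[CH2:4]=[O:2]`, which bears O2 and C4.

What does the drawing itself say? C3 carries two cyanomethyl arms and a double bond to N7, and N7 carries two oxygens. C4 carries two hydrogens and a double bond to O2. One bond forms, C3-C4. C3-N7 drops to a single bond, and C4-O2 drops to a single bond as well, while the bond from N7 to one of its oxygens rises to a double bond. The product has an alkoxide oxygen at O2, and C3 has four substituents.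

How high should the climb be? The forecaster reasoned that C3 would be a tempered nucleophile. It reasoned that the oxygens on N7 would already spread the negative charge, and that the two cyanomethyl arms would pull electron density away from C3. Gathering charge at C3 to make the bond was expected to cost energy. The forecaster expected a further cost from building a carbon with four substituents at C3. Partner B should work the other way, being small, unsubstituted and easy to pyramidalize. From these opposing costs the forecaster concluded on one figure for the barrier.

Where on the path should the saddle point sit? The forecaster argued that a charge held on the single oxygen of the product would be less stabilized than the spread charge of partner A. It inferred that the step would be roughly thermoneutral or somewhat uphill. The forecaster concluded that the transition state would be central, and that C3-C4 would have a length to suit.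

Now the calculation, and its terms: the level is ωB97M-V/def2-TZVP//B3LYP-D3(BJ)/ma-def2-SVP (with p functions on hydrogen) in a conductor-like polarizable continuum model of dimethyl sulfoxide and the energies are given in electronic energy, unless something else is named; a barrier is counted from the complex of the two partners; the geometries were optimised in that medium too. The frontier orbitals open the account. Partner A offers the HOMO of partner A at -5.7 eV at B3LYP-D3(BJ)/ma-def2-SVP (with p functions on hydrogen), and partner B offers the LUMO of partner B at -1.7 eV at B3LYP-D3(BJ)/ma-def2-SVP (with p functions on hydrogen). The gap from the HOMO of partner A to the LUMO of partner B at B3LYP-D3(BJ)/ma-def2-SVP (with p functions on hydrogen), 4.0 eV, is smaller than the gap from the HOMO of partner B to the LUMO of partner A at B3LYP-D3(BJ)/ma-def2-SVP (with p functions on hydrogen), 7.1 eV.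

How high is the climb from the complex? Keeping the structures of the saddle point and of the minima on both sides as B3LYP-D3(BJ)/ma-def2-SVP (with p functions on hydrogen) gave them, the barrier in electronic energy above the complex of the two partners in a conductor-like polarizable continuum model of dimethyl sulfoxide is 1.9 kcal/mol at B3LYP-D3(BJ)/ma-def2-SVP (with p functions on hydrogen), 2.5 kcal/mol at B3LYP-D3(BJ)/def2-TZVP, 2.7 kcal/mol at M06-2X/def2-TZVP, 3.1 kcal/mol at ωB97X-D/def2-TZVP and 2.9 kcal/mol at ωB97M-V/def2-TZVP. The blind forecast of 11.0 kcal/mol for the barrier in electronic energy above the complex of the two partners at ωB97M-V/def2-TZVP//B3LYP-D3(BJ)/ma-def2-SVP (with p functions on hydrogen) in a conductor-like polarizable continuum model of dimethyl sulfoxide lies 8.1 kcal/mol over the calculated value. The whole step comes with a reaction energy in electronic energy between the minima at the two ends of the path at ωB97M-V/def2-TZVP//B3LYP-D3(BJ)/ma-def2-SVP (with p functions on hydrogen) in a conductor-like polarizable continuum model of dimethyl sulfoxide that comes to -2.2 kcal/mol.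

What does each partner pay to reach the shape of the saddle point? The electronic distortion energy of partner B at B3LYP-D3(BJ)/ma-def2-SVP (with p functions on hydrogen) in a conductor-like polarizable continuum model of dimethyl sulfoxide, 9.4 kcal/mol, is larger than that of partner A, 5.8 kcal/mol. Set against these costs stands an electronic interaction energy of -18.2 kcal/mol between the two distorted partners at the transition state at B3LYP-D3(BJ)/ma-def2-SVP (with p functions on hydrogen) in a conductor-like polarizable continuum model of dimethyl sulfoxide.

How long is the new bond at the saddle point? As a yardstick the path offers C3-C4 measuring 1.65 Å at the product end of the path. The optimised saddle point has C3-C4 measuring 1.99 Å at the transition state. The forecast of 2.05 Å for C3-C4 is 0.06 Å longer than the calculated value and counts as a hit.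

Charge is the next question, and for it by bond order is meant the Wiberg bond order in the IAO basis, by charge the IAO charge, at B3LYP-D3(BJ)/ma-def2-SVP (with p functions on hydrogen). Partner A has given up 0.41 e of charge at the transition state, and partner B has taken up 0.41 e of charge at the transition state. On the attacking carbon the path starts with -0.05 e on C3 at the reactant end of the path and reaches 0.00 e on C3 at the transition state. On the carbonyl carbon it starts with 0.15 e on C4 at the reactant end of the path and reaches 0.08 e on C4 at the transition state.

How far have the bonds come? The saddle point carries a bond order of 0.46 for C3-C4, a bond order of 1.10 for C3-N7 and a bond order of 1.50 for C4-O2. C3-C4 has covered 54% of the way to its product bond order. As to the look of the saddle point, the blind forecast that the transition state would be central holds: this is a central transition state.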